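Question: through which bond changes does the step `COC(=O)[CH:4]=[N+:7]=[N-:2].O=S(=O)(c1ccc(Cl)cc1)[C:1]#[N:5]>>COC(=O)[C@H:4]1[N:7]=[N:2][N:5]=[C:1]1S(=O)(=O)c1ccc(Cl)cc1` run, and how high is its barrier?

The ring of atoms in which the bonds change has five members: C4, N7, N2, N5 and C1. The step drawn here, read from left to right, is a 1,3-dipolar cycloaddition of a diazo compound to a cyano group. Partner A is `COC(=O)[CH:4]=[N+:7]=[N-:2]`, which bears N2, C4 and N7, and partner B is `[N:5]#[C:1]S(=O)(=O)c1ccc(Cl)cc1`, which bears C1 and N5. C4 carries a hydrogen and the methyl ester group, and it is joined to N7, the middle nitrogen of the diazo unit, whose end is N2. C1 carries the sulfonyl group with its chlorophenyl ring and is triply bonded to N5. Two bonds form, C4-C1 and N2-N5. C4-N7 drops to a single bond, and the triple bond C1-N5 becomes a double bond. The new bond C4-C1 joins the carbon with the ester group to the carbon with the sulfonyl group. The ring thus holds three nitrogens in a row, N7, N2 and N5, between C4 and C1.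

Does an intermediate lie on the way from the two partners to this ring? The path runs in one stage. How long are the new bonds at the transition state? The optimised structure has lengths of 1.94 Å for C4-C1 and 2.42 Å for N2-N5 at the transition state. The product has C4-C1 measuring 1.50 Å at the product end of the path and N2-N5 measuring 1.48 Å.

Charges are IAO charges and bond orders are Wiberg bond orders in the IAO basis, at B3LYP-D3(BJ)/def2-SVP. How far has each new bond come at the transition state? C4-C1 stands at 46% of its change in bond order at the transition state, and N2-N5 stands at 22% of its change in bond order. At the transition state, N2-N5 is less advanced than C4-C1. Along the path C4-C1 changes before N2-N5. Where does the transition state lie between the two ends? The two forming bonds have made 34% of their change in bond order on average at the transition state, and this is an early transition state. The optimised structure also has C4-N7 with a bond order of 1.16 at the transition state, C1-N5 with a bond order of 2.49 and N7-N2 with a bond order of 2.44.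

Which partner gives up electrons on the way to the transition state? Partner A has given up 0.28 e of charge at the transition state, and partner B has taken up 0.28 e of charge at the transition state. Within partner A, the carbon bearing the ester group shows C4 with a charge of -0.30 e at the reactant end of the path and C4 with a charge of -0.17 e at the transition state. Within partner B, the nitrogen of the cyano group shows N5 with a charge of -0.16 e at the reactant end of the path and N5 with a charge of -0.29 e at the transition state.

How high is the step? Unless something else is named, barriers are counted from the complex of the two partners and given in electronic energy, in the gas phase, at ωB97M-V/def2-TZVP//B3LYP-D3(BJ)/def2-SVP. The calculation gives a 17.4 kcal/mol barrier above the complex of the two partners, in electronic energy at ωB97M-V/def2-TZVP//B3LYP-D3(BJ)/def2-SVP in the gas phase. What does it cost to bend each partner into the shape of the transition state? The electronic distortion energy of partner A at B3LYP-D3(BJ)/def2-SVP in the gas phase, 20.1 kcal/mol, is larger than that of partner B, 10.4 kcal/mol. The 20.1 kcal/mol of electronic energy to distort partner A, the 10.4 kcal/mol of electronic energy to distort partner B and the electronic interaction energy of -25.5 kcal/mol between them add up to the barrier of 5.0 kcal/mol in electronic energy above the separated molecules at B3LYP-D3(BJ)/def2-SVP in the gas phase. Where does the step end? The path closes with a reaction energy that comes to -9.0 kcal/mol between the minima at the two ends of the path, in electronic energy at ωB97M-V/def2-TZVP//B3LYP-D3(BJ)/def2-SVP in the gas phase.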